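I begin at the reactant end of the path. I write the step down as drawn: `C[C:5]#[N+:4][CH2-:6].C[C:1](C)=[CH:9]C1OCCO1>>C[C:5]1=[N:4][CH2:6][C@H:9](C2OCCO2)[C:1]1(C)C`. As drawn, from left to right, this step is a 1,3-dipolar cycloaddition of a nitrile ylide to an alkene.

Now I read one partner, `C[C:5]#[N+:4][CH2-:6]`. C5 carries a methyl group and stands in a triple bond to N4. N4 has the formal positive charge. C6 is a methylene end on N4, and it has the formal negative charge. That partner is clear.

I read the other partner, `C[C:1](C)=[CH:9]C1OCCO1`. C1 carries two methyl groups and stands in a double bond to C9. C9 carries one hydrogen and a five-membered ring with two oxygens in it. That ring reappears unchanged in the product, `C[C:5]1=[N:4][CH2:6][C@H:9](C2OCCO2)[C:1]1(C)C`.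

Next I trace the atoms across the arrow. C5 ends up bonded to C1. C6 ends up bonded to C9. So two bonds form, C5-C1 and C6-C9. C1-C9 drops to a single bond, and C5-N4 drops to a double bond. C1 keeps both methyl groups, and C9 keeps its ring. The product holds one new five-membered ring. I am happy with that map of the atoms.

Now I need numbers, and I fix their terms. What follows is electronic energy at B3LYP-D3(BJ)/def2-SVP in the gas phase, with each barrier counted from the complex of the two partners, wherever nothing else is named. The bond orders are of Wiberg's kind, in the IAO basis.

I look at the pair C5 and C1, and at the pair C6 and C9. At 2% of the stretch of the path in which the bonds change, the electronic energy at B3LYP-D3(BJ)/def2-SVP in the gas phase is 7.0 kcal/mol above the complex of the two partners, with C5-C1 at 2.72 Å (bond order 0.06), C6-C9 at 2.93 Å (0.05).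

Next I go to the top of the climb. Where does the transition state lie? The transition state is reached at 36% of the stretch of the path in which the bonds change. How high is it? The calculation gives a 10.5 kcal/mol barrier above the complex of the two partners, in electronic energy at B3LYP-D3(BJ)/def2-SVP in the gas phase. Beside it stands a 12.1 kcal/mol barrier above the complex of the two partners, in electronic energy at ωB97M-V/def2-TZVP//B3LYP-D3(BJ)/def2-SVP in the gas phase.

What do C5-C1 and C6-C9 look like there? At 36% of the stretch of the path in which the bonds change, the electronic energy at B3LYP-D3(BJ)/def2-SVP in the gas phase is 10.5 kcal/mol above the complex of the two partners, with C5-C1 at 2.42 Å (bond order 0.22), C6-C9 at 2.52 Å (0.21). Which of the two has come further? C5-C1 and C6-C9 are about equally far along at the transition state. How far along is the step at that point, early or late? Early or late is judged here by the bond orders: on average the two forming bonds have come 22% of their way at the transition state (early under 40%, late over 60%), which makes it early; the place on the way, in per cent of the stretch, is a second measure.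

I widen the view to the whole path. Do the two bonds change together, or one after the other? Along the path C6-C9 and C5-C1 change together. The path has a single stage.

I turn to C5-C1 and C6-C9 once more, past the top. At 75% of the stretch of the path in which the bonds change, the electronic energy at B3LYP-D3(BJ)/def2-SVP in the gas phase is 15.1 kcal/mol below the complex of the two partners, with C5-C1 at 1.99 Å (bond order 0.72), C6-C9 at 1.98 Å (0.77).

From the point at 75% of that stretch the energy has 48.6 kcal/mol yet to fall to the minimum at the product end of the path. I close the count with a reaction energy that comes to -63.7 kcal/mol between the minima at the two ends of the path, in electronic energy at B3LYP-D3(BJ)/def2-SVP in the gas phase. This step's reaction energy is better taken from ωB97M-V/def2-TZVP, which on the same geometries gives -72.3 kcal/mol.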